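Notes for later. Take the reaction as drawn: `c1([C@@H]([OH:3])[C@H]2O[C@H]3[C@H](OC(C3)=O)[C@H]2OC)ccccc1.N(C)(C)c1cc[n+:4]([C:2](=O)C)cc1.[O-:9][C:8](C)=O>>c1ccc(cc1)[C@H]([C@@H]1[C@H](OC)[C@H]2OC(=O)C[C@H]2O1)[O:3][C:2](C)=O.C[C:8]([OH:9])=O.c1[n:4]ccc(c1)N(C)C`. The substrate has two fused five-membered rings, one of them a cyclic ester and the other holding a ring oxygen and a methoxy group. Outside the rings sits a carbinol carbon that bears a phenyl group and the hydroxyl group. In that hydroxyl group O3 carries H3. In the acetyl dimethylaminopyridinium the acetyl carbon C2 is bonded to the ring nitrogen N4, which bears the formal positive charge. The acetate carries its negative charge on O9, bonded to C8. On the right, O3 bears the acetyl group, the former H3 sits on O9, and the neutral dimethylaminopyridine stands apart. O3-C2 forms and H3-O9 forms; C2-N4 breaks and O3-H3 breaks.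

In kind, the step is an acyl transfer from an acyl pyridinium ion to an alcohol, with a carboxylate taking the proton.

The forecaster saw the structures, the changing bonds, the method and what was asked, but no number. The forecaster pictured a tight ion pair in the gas phase with the acetate against the cation. Part of that stabilisation would have to be given up as the charges cancel. The forecaster reasoned that the step should be strongly downhill because the charges would vanish and the pyridine would be a good leaving group. The forecaster expected the main costs to lie in reorganising the ion pair and pyramidalising C2. The electron-donating dimethylamino group should also make C2 less electrophilic and add to the cost. The forecaster judged that these costs would set the barrier.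

The proton got its own argument. In the gas phase a bare carboxylate should be a strong base, although an alkoxide should be stronger still. The forecaster argued that O3 would become much more acidic as it bonded to C2. It reasoned that the proton should move toward O9 as the new bond formed. The forecaster expected H3 to be shared at the transition state and to sit somewhat past the midpoint toward the acetate. It guessed a length for O3-H3 and a length for H3-O9 on that picture.

Now the calculation.

Behind energies and geometries stands the neural network potential OrbMol v2. The potential was fitted to ωB97M-V with def2-TZVPD. Every electronic energy includes a correction from a small network taught on related steps at the potential's target DFT level. Barriers count from the minimum on the reactant side, as gas-phase electronic energy; at the start of the path the molecules lie together as a single complex.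

For the step as a whole there is an energy of reaction of -15.1 kcal/mol between the two end minima, where the products lie together as one complex. The step has a 4.9 kcal/mol barrier; the blind guess of 11.0 kcal/mol for the barrier turned out 6.1 kcal/mol too high. One arrangement and conformer of the partners was followed, and a lower one is not ruled out.

Next, the geometry, and with it one convention: GFN2-xTB provided the Wiberg bond orders. Around the acetyl carbon, the calculated structures have C2-N4 at 1.47 Å at the reactant end and C2-N4 at 1.51 Å in the transition structure. The new bond to the alcohol oxygen shows O3-C2 of length 2.05 Å at the saddle point and O3-C2 at 1.36 Å at the product end. The saddle point has O3-C2 with a bond order of 0.26 in the transition state and C2-N4 with a bond order of 0.85. Around the proton it has O3-H3 with a bond order of 0.33, H3-O9 with a bond order of 0.50 and C8-O9 with a bond order of 1.30.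

Now the proton's distances. The hydroxyl oxygen has O3-H3 measuring 1.01 Å at the start of the path and O3-H3 at 1.26 Å at the saddle. The guess of 1.27 Å for O3-H3 proved 0.01 Å too long. On the acetate's side the calculation returns H3-O9 measuring 0.98 Å in the path's last minimum and H3-O9 at 1.16 Å at the saddle point. The guess of 1.15 Å for H3-O9 ended up 0.01 Å too short. The electronic energies hold no zero-point energy, and a hydrogen moves in this step. At the end of this path the pyridine has left the carbon; a shallow tetrahedral adduct on the way is not ruled out at the reference level.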